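`FC(F)(F)c1ccc(/[CH:7]=[CH:9]\[CH2:4][N:8]=[N+:3]=[N-:5])cc1`

The bonds to be made and broken, N5-C7 and N8-C4, are read off the drawn reaction: `FC(F)(F)c1ccc(/[CH:7]=[CH:9]\[CH2:4][N:8]=[N+:3]=[N-:5])cc1>>FC(F)(F)c1ccc([C@@H:7]([N:5]=[N+:3]=[N-:8])[CH:9]=[CH2:4])cc1`. N5-C7 forms and N8-C4 breaks in the same step. The step drawn here, read from left to right, is a [3,3]-sigmatropic shift of an allylic azide (Winstein rearrangement).

In the reactant, the three-nitrogen chain N8, N3, N5 is attached through N8 to the methylene carbon C4. C4 is joined to C9, and C9 is doubly bonded to C7. C7 carries the benzene ring, whose trifluoromethyl group stands para to it. The drawn product has the same chain attached through its other end, N5, to C7, which now bears the ring and a vinyl group, with C4 as the terminal methylene. C4-C9 rises to a double bond and C9-C7 drops to a single bond.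

The drawing leaves the timing open. Does the new bond at C7 take shape in pace with the loss of the old one at C4, or does one end run ahead? Where does the saddle point lie between the two ends of the path? And how does the charge on N5 and C7, the atoms of the new bond, stand there beside the reactant?

In what follows, the bond orders are of Wiberg's kind, in the IAO basis and the charges are IAO charges, at B3LYP-D3(BJ)/def2-SVP.

The optimised saddle point has lengths of 2.15 Å for N5-C7 and 2.16 Å for N8-C4 at the transition state. The reference values for these two bonds are N8-C4 at 1.47 Å at the reactant end of the path and N5-C7 at 1.49 Å at the product end of the path. In bond order, the same structure has an N5-C7 bond order of 0.33 at the transition state and an N8-C4 bond order of 0.32. Which of the two has come further? N8-C4 has made 66% of its change in bond order, and N5-C7 has made 36% of its change in bond order. Along the path N5-C7 lags behind N8-C4. On average the two forming and breaking bonds stand at 51% of their change in bond order at the transition state, and the saddle point is central. The path runs in one stage.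

Along the three-carbon chain, the saddle point has a C4-C9 bond order of 1.51 at the transition state and a C9-C7 bond order of 1.41. The nitrogen chain shows an N5-N3 bond order of 1.89 and an N3-N8 bond order of 1.92.

On the charges, the calculation pairs N5 with a charge of -0.19 e at the reactant end of the path with N5 with a charge of -0.32 e at the transition state. Its partner in the new bond appears as C7 with a charge of -0.14 e at the reactant end of the path and C7 with a charge of -0.04 e at the transition state.

How high is the climb to this structure, and where does the step end? Barriers are counted from the reactant at its lowest located minimum; unless something else is named they are given in electronic energy with zero-point energy, in the gas phase, at ωB97M-V/def2-TZVP//B3LYP-D3(BJ)/def2-SVP. For this step the calculation gives a barrier of 26.9 kcal/mol in electronic energy with zero-point energy above the reactant at its lowest located minimum at ωB97M-V/def2-TZVP//B3LYP-D3(BJ)/def2-SVP in the gas phase. The step closes with a -0.6 kcal/mol reaction energy in electronic energy with zero-point energy between the separate, relaxed molecules of the two sides at ωB97M-V/def2-TZVP//B3LYP-D3(BJ)/def2-SVP in the gas phase.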